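`C[N:2]=[CH2:4].C[C:8](=O)[NH2:6]`

A methyl group sits on the nitrogen N2 of one molecule and on the carbonyl carbon C8 of the other: `C[N:2]=[CH2:4].C[C:8](=O)[NH2:6]>>C[N:2]([CH2:4][C:8](C)=O)[NH2:6]`. This step is classed by the bonds that change in it: a carbon-carbon bond forms, a nitrogen-nitrogen bond forms, a carbon-nitrogen bond breaks and a carbon-nitrogen double bond becomes a single bond; the other members are steps that start from two molecules, taken from a public data set and computed anew, that share this pattern. For the class it counts which bonds change and which of them share an atom, nothing else in the molecules; no member has more than 10 non-hydrogen atoms.

What else stands at the reacting atoms? One partner, `[CH2:4]=[N:2]C`, is an imine: N2 carries a double bond to C4, a methylene end with two hydrogens. The other, `C[C:8]([NH2:6])=O`, is acetamide: C8 bears the carbonyl oxygen and is bonded to N6, an amino nitrogen with two hydrogens.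

Which bonds change between these atoms? C4-C8 forms and N2-N6 forms, and these two new bonds join the partners. C8-N6 breaks, and C4-N2 drops to a single bond.

What shape do the reacting atoms take at the saddle point? There C4, N2, N6 and C8 form a ring of four atoms, with C4 and N2 coming from the imine and C8 and N6 from the acetamide.

What does each reacting atom bear in the product, `C[C:8](=O)[CH2:4][N:2](C)[NH2:6]`? N2 is an amine nitrogen carrying the methyl group, C4 and the amino group N6. C4 is a methylene between N2 and C8, and C8 is a ketone carbon with C4 in the place of N6.

In this class two molecules meet at the saddle point; its barriers here are measured from the separated molecules, at B3LYP-D3(BJ)/def2-SVP, gas phase, on that level's own geometries and harmonic frequencies. Zero-point energy is what a molecule's vibrations keep at absolute zero; a barrier takes in its change from starting point to saddle point.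

In electronic energy the barrier is 74.3 kcal/mol, with zero-point energy 75.6 kcal/mol: this step's correction comes to +1.3 kcal/mol. 44 of this class's steps give a median correction of +0.7 kcal/mol; their middle four fifths span 0.0 kcal/mol to +1.3 kcal/mol; the step told here lies at the upper end of that range.

A margin of 0.7 kcal/mol around the electronic barrier plus 0.7 kcal/mol took in at least four in five of these steps: keep it for a further step. Tried on this step: 74.3 kcal/mol and 0.7 kcal/mol add up to 75.0 kcal/mol; the calculation gives 75.6 kcal/mol: 0.6 kcal/mol off, inside the margin.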